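What sits on the reacting atoms of `c1coc([C:4](CCC/[CH:2]=[CH:7]/[CH:1]=[CH2:9])=[CH2:5])n1>>c1coc([C@:4]23CCC[C@@H:2]2[CH:7]=[CH:1][CH2:9][CH2:5]3)n1`? C4 carries the oxazolyl group, the methylene end C5 and a chain of three methylene groups that runs to C2. C2, C7, C1 and C9 make up a conjugated chain with a methylene end at C9.

Which bonds change? Two bonds form, C2-C4 and C9-C5. C1-C7 rises to a double bond, and C9-C1, C7-C2 and C5-C4 drop to single bonds. The product has a six-membered ring fused to a five-membered ring. The oxazolyl group stays on C4, now a quaternary carbon. As drawn, from left to right, this step is an intramolecular Diels-Alder reaction.

How high should the barrier be? The forecaster reasoned that the cost would lie in lost conjugation in the diene, in bending the tether and in building the quaternary carbon at C4. It thought the oxazolyl group would help the bond at C4 only weakly.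

What should the step release? The forecaster reasoned that trading two pi bonds for two sigma bonds would release energy. It thought that the new ring system, the trans fusion and the quaternary carbon would give some of that back.

What does the calculation say of the climb? What follows is electronic energy at ωB97M-V/def2-TZVP on geometries from B3LYP-D3(BJ)/def2-SVP in the gas phase wherever nothing else is named, with each barrier counted from the reactant at its lowest located minimum. The trans saddle point presents a barrier of 26.3 kcal/mol in electronic energy above the reactant at its lowest located minimum at ωB97M-V/def2-TZVP//B3LYP-D3(BJ)/def2-SVP in the gas phase. The blind forecast of 28.0 kcal/mol for the barrier in electronic energy above the reactant at its lowest located minimum at ωB97M-V/def2-TZVP//B3LYP-D3(BJ)/def2-SVP in the gas phase was 1.7 kcal/mol too high, which counts as a hit.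

What becomes of that number when the kind of energy changes? Zero-point energy comes first, and the calculation has a barrier of 27.1 kcal/mol in electronic energy with zero-point energy above the reactant at its lowest located minimum at ωB97M-V/def2-TZVP//B3LYP-D3(BJ)/def2-SVP in the gas phase. Enthalpy comes next, with a barrier of 25.8 kcal/mol in enthalpy above the reactant at its lowest located minimum at ωB97M-V/def2-TZVP//B3LYP-D3(BJ)/def2-SVP in the gas phase. The harmonic treatment brings a barrier of 30.6 kcal/mol in free energy (harmonic, 1 atm) above the reactant at its lowest located minimum at ωB97M-V/def2-TZVP//B3LYP-D3(BJ)/def2-SVP in the gas phase. Treating the low modes after Grimme yields a barrier of 29.3 kcal/mol in free energy (low modes after Grimme, 1 atm) above the reactant at its lowest located minimum at ωB97M-V/def2-TZVP//B3LYP-D3(BJ)/def2-SVP in the gas phase.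

Which reference do these free energies rest on? The standard state of a free energy for dissolved species is the concentration to which each species is referred. On that footing the harmonic treatment has a barrier of 30.6 kcal/mol in free energy (harmonic, 1 M) above the reactant at its lowest located minimum at ωB97M-V/def2-TZVP//B3LYP-D3(BJ)/def2-SVP in the gas phase. The low modes after Grimme give a barrier of 29.3 kcal/mol in free energy (low modes after Grimme, 1 M) above the reactant at its lowest located minimum at ωB97M-V/def2-TZVP//B3LYP-D3(BJ)/def2-SVP in the gas phase.

Where does the step lead? The step ends with a reaction energy in electronic energy between the minima at the two ends of the path at ωB97M-V/def2-TZVP//B3LYP-D3(BJ)/def2-SVP in the gas phase that comes to -33.8 kcal/mol. It also carries a reaction energy in electronic energy between the minima at the two ends of the path at B3LYP-D3(BJ)/def2-SVP in the gas phase that comes to -28.4 kcal/mol. Its two sides show a reaction energy in electronic energy between the separate, relaxed molecules of the two sides at ωB97M-V/def2-TZVP//B3LYP-D3(BJ)/def2-SVP in the gas phase that comes to -30.5 kcal/mol. The blind forecast of -37.0 kcal/mol for the reaction energy in electronic energy between the separate, relaxed molecules of the two sides at ωB97M-V/def2-TZVP//B3LYP-D3(BJ)/def2-SVP in the gas phase was 6.5 kcal/mol too low.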